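`Cl[Si:4]Cl.C[SiH:7](C)c1cccc(Cl)c1`

Look at the two silicon atoms before anything else. Si4 carries two chlorine atoms and nothing more. Si7 carries two methyl groups, a six-membered carbon ring with one chlorine on it, and the hydrogen H7. Here is the reaction as drawn: `Cl[Si:4]Cl.C[SiH:7](C)c1cccc(Cl)c1>>C[Si:7](C)(c1cccc(Cl)c1)[SiH:4](Cl)Cl`. What has to change? Si4-Si7 forms, Si4-H7 forms, and Si7-H7 breaks.

The step drawn here, read from left to right, is an insertion of a silylene into the Si-H bond of a hydrosilane.

The saddle point and the minima on both sides were optimised at B3LYP-D3(BJ)/def2-SVP, and every other level in this lecture is a single point on those geometries. So you have two questions. How high is the barrier at the geometry's own level? And how far does that number differ at each of the other levels?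

Before any energy, one convention: unless the sentence names something else, read every energy as electronic energy at B3LYP-D3(BJ)/def2-SVP in the gas phase and every barrier as measured from the separated molecules. For the saddle point, the calculation finds a 12.5 kcal/mol barrier above the separated molecules, in electronic energy at B3LYP-D3(BJ)/def2-SVP in the gas phase. The step as a whole comes with a reaction energy of -38.1 kcal/mol between the separate, relaxed molecules of the two sides, in electronic energy at B3LYP-D3(BJ)/def2-SVP in the gas phase.

What happens if you leave out the dispersion term? Then you are at B3LYP/def2-SVP, which gives a 20.2 kcal/mol barrier above the separated molecules, in electronic energy at B3LYP/def2-SVP//B3LYP-D3(BJ)/def2-SVP in the gas phase. For the two sides you now have a reaction energy of -29.6 kcal/mol between the separate, relaxed molecules of the two sides, in electronic energy at B3LYP/def2-SVP//B3LYP-D3(BJ)/def2-SVP in the gas phase. At B3LYP-D3(BJ)/def2-SVP, in electronic energy, the D3(BJ) dispersion term lowers the barrier, counted from the separated molecules, by 7.7 kcal/mol.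

Next, keep the dispersion term and change the basis set. With B3LYP-D3(BJ)/6-31G(d) you get a 13.2 kcal/mol barrier above the separated molecules, in electronic energy at B3LYP-D3(BJ)/6-31G(d)//B3LYP-D3(BJ)/def2-SVP in the gas phase. The step then carries a reaction energy of -37.0 kcal/mol between the separate, relaxed molecules of the two sides, in electronic energy at B3LYP-D3(BJ)/6-31G(d)//B3LYP-D3(BJ)/def2-SVP in the gas phase. From B3LYP-D3(BJ)/def2-SVP to B3LYP-D3(BJ)/6-31G(d)//B3LYP-D3(BJ)/def2-SVP the barrier, counted from the separated molecules, moves by 0.7 kcal/mol: the two values count as about the same; both barriers are in electronic energy in the gas phase.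

Now for another functional on the same basis set. What does ωB97X-D/def2-SVP give? The answer is a 12.6 kcal/mol barrier above the separated molecules, in electronic energy at ωB97X-D/def2-SVP//B3LYP-D3(BJ)/def2-SVP in the gas phase. Beside it stands a reaction energy of -39.2 kcal/mol between the separate, relaxed molecules of the two sides, in electronic energy at ωB97X-D/def2-SVP//B3LYP-D3(BJ)/def2-SVP in the gas phase. From B3LYP-D3(BJ)/def2-SVP to ωB97X-D/def2-SVP//B3LYP-D3(BJ)/def2-SVP the barrier, counted from the separated molecules, moves by 0.1 kcal/mol: the two values count as about the same; both barriers are in electronic energy in the gas phase.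

Two levels remain, each with its own basis set. Take M06-2X/6-311+G(d,p): the saddle point lies at a 12.4 kcal/mol barrier above the separated molecules, in electronic energy at M06-2X/6-311+G(d,p)//B3LYP-D3(BJ)/def2-SVP in the gas phase. The two sides are separated by a reaction energy of -36.4 kcal/mol between the separate, relaxed molecules of the two sides, in electronic energy at M06-2X/6-311+G(d,p)//B3LYP-D3(BJ)/def2-SVP in the gas phase. From B3LYP-D3(BJ)/def2-SVP to M06-2X/6-311+G(d,p)//B3LYP-D3(BJ)/def2-SVP the barrier, counted from the separated molecules, moves by 0.1 kcal/mol: the two values count as about the same; both barriers are in electronic energy in the gas phase.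

And the last one, PBE0-D3(BJ)/def2-TZVP? Here you find a 6.3 kcal/mol barrier above the separated molecules, in electronic energy at PBE0-D3(BJ)/def2-TZVP//B3LYP-D3(BJ)/def2-SVP in the gas phase. The step as a whole comes with a reaction energy of -40.4 kcal/mol between the separate, relaxed molecules of the two sides, in electronic energy at PBE0-D3(BJ)/def2-TZVP//B3LYP-D3(BJ)/def2-SVP in the gas phase. From B3LYP-D3(BJ)/def2-SVP to PBE0-D3(BJ)/def2-TZVP//B3LYP-D3(BJ)/def2-SVP the barrier, counted from the separated molecules, falls by 6.2 kcal/mol; both barriers are in electronic energy in the gas phase.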